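Student: Here is my step, `S/C(=N\c1c[c:6]c(c(OC)c1)N(C[CH:5]=[CH2:3])C(=O)c1occc1)Nc1c(cc(c(c1)Cl)OC)OC>>c12[c:6](cc(cc2OC)/N=C(/Nc2c(cc(c(c2)Cl)OC)OC)S)[CH2:3][CH:5]CN1C(=O)c1occc1`, and I do not see how to think it through. What do I look at?

Tutor: Which carbon of the allyl group bonds to C6, and how high is the barrier to that bond? Read the drawing with me. C6 is the ring carbon bearing the radical, and it stands next to the ring carbon that carries the amide nitrogen. That nitrogen bears the allyl chain and a furan carbonyl group. The other ring neighbour of the nitrogen-bearing carbon carries a methoxy group. The chain runs from the nitrogen through a methylene group to C5, and C5 is double-bonded to the terminal carbon, C3. What happens here is a closure of a six-membered ring by an aryl radical on an allyl group.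

Comparing the two sides of the drawing, C3-C6 forms and C3-C5 falls to a single bond. The product carries a new six-membered ring. C5 bears the radical in the product.

Now the lengths. C3 and C5 share the double bond of the reactant, and the calculation finds C3-C5 measuring 1.32 Å in the path's first minimum. How long is the forming bond at the transition state, and how long is the double bond there? The optimised structure has C3-C6 measuring 2.34 Å in the transition state, with a C3-C5 distance of 1.35 Å in the transition structure. The new ring in the product shows C3-C6 of length 1.51 Å at the path's product end, beside a C3-C5 separation of 1.49 Å in the path's last minimum.

Now the energies: counting starts at the path's first minimum, with gas-phase free energy (Grimme's treatment of low modes, 1 atm and 298 K). Energies and coordinates come from a neural network potential named OrbMol v2. How high is the climb to the transition state? The step has a barrier of 5.1 kcal/mol. And what is the balance of the whole step? The ring closure comes with a reaction energy of -37.8 kcal/mol between the minima at either end. The path was traced from a single starting conformer. The potential was fitted to ωB97M-V in def2-TZVPD.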